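In `C[C:8]1=[C:3](c2ccncc2)[CH2:4][S:5](=O)(=O)[CH2:6]1` two methylene carbons, C4 and C6, hold the sulfur S5 with its two oxygens. Next to C4 stands C3 with the pyridyl ring, and next to C6 stands C8 with the methyl group. C3 and C8 share the ring double bond. Both C4-S5 and C6-S5 break, and the products are `C=C(C)C(=C)c1ccncc1` and sulfur dioxide.

What could be said of this step before any number exists? The forecaster pictured both carbon-sulfur bonds breaking in one concerted motion. It reasoned that neither substituent would directly weaken the bonds that break. It expected the pyridyl ring to extend the conjugation of the developing diene and to trim the barrier slightly. A barrier close to that of a simple cyclic sulfone extrusion should therefore result. For the energy of the whole step, the forecaster reasoned that two strong carbon-sulfur bonds would be traded for one new pi bond. It expected the step to be uphill in electronic energy, with pyridyl conjugation helping somewhat.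

Before a number can mean anything, its terms must be fixed: what follows is electronic energy at ωB97M-V/def2-TZVP on geometries from B3LYP-D3(BJ)/def2-SVP in the gas phase wherever nothing else is named, with each barrier counted from the reactant at its lowest located minimum. How high is the saddle point, then? The climb comes out as a 35.0 kcal/mol barrier in electronic energy above the reactant at its lowest located minimum at ωB97M-V/def2-TZVP//B3LYP-D3(BJ)/def2-SVP in the gas phase. For that climb, the blind forecast of 32.0 kcal/mol for the barrier in electronic energy above the reactant at its lowest located minimum at ωB97M-V/def2-TZVP//B3LYP-D3(BJ)/def2-SVP in the gas phase lies 3.0 kcal/mol under the calculated value. And what does the step cost from end to end? The calculation finds a reaction energy of 18.9 kcal/mol in electronic energy between the separate, relaxed molecules of the two sides at ωB97M-V/def2-TZVP//B3LYP-D3(BJ)/def2-SVP in the gas phase. The blind forecast of 14.0 kcal/mol for the reaction energy in electronic energy between the separate, relaxed molecules of the two sides at ωB97M-V/def2-TZVP//B3LYP-D3(BJ)/def2-SVP in the gas phase lies 4.9 kcal/mol under the calculated value.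

Is that electronic figure the only barrier worth quoting? With vibrations brought in, the next kind of energy gives a 32.8 kcal/mol barrier in electronic energy with zero-point energy above the reactant at its lowest located minimum at ωB97M-V/def2-TZVP//B3LYP-D3(BJ)/def2-SVP in the gas phase. The enthalpy of activation is the heat content of the saddle point minus that of the reactant, with thermal motion counted in. For this step the calculation has a 33.2 kcal/mol barrier in enthalpy above the reactant at its lowest located minimum at ωB97M-V/def2-TZVP//B3LYP-D3(BJ)/def2-SVP in the gas phase. What of free energy? The harmonic treatment yields a 31.9 kcal/mol barrier in free energy (harmonic, 1 atm) above the reactant at its lowest located minimum at ωB97M-V/def2-TZVP//B3LYP-D3(BJ)/def2-SVP in the gas phase. Treating the low modes separately yields a 32.2 kcal/mol barrier in free energy (low modes after Grimme, 1 atm) above the reactant at its lowest located minimum at ωB97M-V/def2-TZVP//B3LYP-D3(BJ)/def2-SVP in the gas phase. The molar standard state still has to be checked: the harmonic treatment there has a 31.9 kcal/mol barrier in free energy (harmonic, 1 M) above the reactant at its lowest located minimum at ωB97M-V/def2-TZVP//B3LYP-D3(BJ)/def2-SVP in the gas phase, and the treatment of low modes has a 32.2 kcal/mol barrier in free energy (low modes after Grimme, 1 M) above the reactant at its lowest located minimum at ωB97M-V/def2-TZVP//B3LYP-D3(BJ)/def2-SVP in the gas phase.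

From where is the count begun? The path offers a start of its own, with a 35.0 kcal/mol barrier in electronic energy above the minimum at the reactant end of the path at ωB97M-V/def2-TZVP//B3LYP-D3(BJ)/def2-SVP in the gas phase.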